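`CC[C:2]#[N+:3][N-:9]C.CS[C:1]#[C:7]C`

Read the structures first. An ethyl group sits on C2 and a methyl group on N9, the two ends of the chain C2, N3, N9. A methylthio group sits on C1 and a methyl group on C7, the two carbons of the triple bond. The reaction as drawn is `CC[C:2]#[N+:3][N-:9]C.CS[C:1]#[C:7]C>>CC[c:2]1[n:3][n:9](C)[c:1](SC)[c:7]1C`. Two bonds form, C2-C7 and N9-C1, and they close a ring of five atoms. As drawn, from left to right, this step is a 1,3-dipolar cycloaddition of a nitrile imine to an alkyne.

What should such a step cost? The forecaster judged the dipole to be a reactive partner high in energy, so the climb should be easy. It thought that bending both linear partners and joining two substituted carbons would add a cost. The forecaster reasoned that trading two pi bonds for two sigma bonds should release a great deal of energy.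

What has to be known next is how high the saddle point stands, and on what scale. What follows is electronic energy at ωB97M-V/def2-TZVP on geometries from B3LYP-D3(BJ)/def2-SVP in the gas phase, with each barrier counted from the separated molecules, wherever nothing else is named. The calculation finds a 7.4 kcal/mol barrier at ωB97M-V/def2-TZVP//B3LYP-D3(BJ)/def2-SVP in the gas phase, in electronic energy, above the separated molecules. The blind forecast of 13.0 kcal/mol for the barrier in electronic energy above the separated molecules at ωB97M-V/def2-TZVP//B3LYP-D3(BJ)/def2-SVP in the gas phase lies 5.6 kcal/mol over the calculated value.

Is bare electronic energy the quantity to trust? Vibrations come next, and the path shows an 8.3 kcal/mol barrier at ωB97M-V/def2-TZVP//B3LYP-D3(BJ)/def2-SVP in the gas phase, in electronic energy with zero-point energy, above the separated molecules. Heat content is the following question, answered by a 7.9 kcal/mol barrier at ωB97M-V/def2-TZVP//B3LYP-D3(BJ)/def2-SVP in the gas phase, in enthalpy, above the separated molecules. What of free energy? Here the saddle point carries a 21.9 kcal/mol barrier at ωB97M-V/def2-TZVP//B3LYP-D3(BJ)/def2-SVP in the gas phase, in free energy (harmonic, 1 atm), above the separated molecules. How much of that hangs on the soft vibrations? The answer is a 22.0 kcal/mol barrier at ωB97M-V/def2-TZVP//B3LYP-D3(BJ)/def2-SVP in the gas phase, in free energy (low modes after Grimme, 1 atm), above the separated molecules.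

One choice remains in any free energy. The standard state names the reference at which each species is counted, a fixed pressure for a gas and a fixed molar concentration for a dissolved species. Under the molar reference stands a 20.0 kcal/mol barrier at ωB97M-V/def2-TZVP//B3LYP-D3(BJ)/def2-SVP in the gas phase, in free energy (harmonic, 1 M), above the separated molecules. Its counterpart is a 20.1 kcal/mol barrier at ωB97M-V/def2-TZVP//B3LYP-D3(BJ)/def2-SVP in the gas phase, in free energy (low modes after Grimme, 1 M), above the separated molecules.

Must the count start from separated molecules at all? The two partners also form a complex, and that zero brings a 10.9 kcal/mol barrier at ωB97M-V/def2-TZVP//B3LYP-D3(BJ)/def2-SVP in the gas phase, in electronic energy, above the complex of the two partners. The same zero yields a 13.0 kcal/mol barrier at ωB97M-V/def2-TZVP//B3LYP-D3(BJ)/def2-SVP in the gas phase, in free energy (low modes after Grimme, 1 atm), above the complex of the two partners.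

Where does the step lead? The path ends at a -107.9 kcal/mol reaction energy at ωB97M-V/def2-TZVP//B3LYP-D3(BJ)/def2-SVP in the gas phase, in electronic energy, between the minima at the two ends of the path. The molecules show a -111.4 kcal/mol reaction energy at ωB97M-V/def2-TZVP//B3LYP-D3(BJ)/def2-SVP in the gas phase, in electronic energy, between the separate, relaxed molecules of the two sides. The geometry method yields a -105.2 kcal/mol reaction energy at B3LYP-D3(BJ)/def2-SVP in the gas phase, in electronic energy, between the minima at the two ends of the path. The blind forecast of -75.0 kcal/mol for the reaction energy in electronic energy between the separate, relaxed molecules of the two sides at ωB97M-V/def2-TZVP//B3LYP-D3(BJ)/def2-SVP in the gas phase lies 36.4 kcal/mol over the calculated value.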